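`CC(C)/[CH:9]=[S+:5]/[O-:3].C1CC1[CH:2]=[CH2:7]>>CC(C)[C@@H:9]1[S:5][O:3][CH2:7][C@H:2]1C1CC1`

`CC(C)/[CH:9]=[S+:5]/[O-:3].Brc1ccc([CH:2]=[CH2:7])cc1>>CC(C)[C@@H:9]1[S:5][O:3][CH2:7][C@H:2]1c1ccc(Br)cc1`

Read from left to right, both reactions drawn here are of one class: each is a 1,3-dipolar cycloaddition of a sulfine (a thiocarbonyl oxide) to an alkene.

The single change between the two structures is the group on C2: a cyclopropyl group in the cyclopropyl member, a 4-bromophenyl group in the 4-bromophenyl member. The cyclopropyl group is a saturated carbon ring of three atoms, and the 4-bromophenyl group is a benzene ring with bromine opposite its point of attachment. Everything else in the two drawings is identical. The sulfine is the same molecule in both members: a chain of C9, S5 and O3, with a double bond C9-S5, a formal positive charge on S5 and a formal negative charge on O3. C9 carries one hydrogen and an isopropyl group. The alkene partner has a double bond C2-C7, with C7 a methylene end and C2 a carbon bearing one hydrogen and the changed group. The changed group sits directly on C2, a reacting atom that receives a new bond, and one bond away from C7. In both members two bonds form, C9-C2 and O3-C7. C9-S5 drops to a single bond, and C2-C7 drops to a single bond. No connection of the drawn reactants breaks. The formal charges on S5 and O3 are absent in the products. Each product is a saturated ring of five atoms: one sulfur, one oxygen and three carbons. The ring runs S5, O3, C7, C2, C9 and back to S5, with the isopropyl group on C9 and the changed group on C2, both carbons being stereocentres as drawn.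

Either member's barrier starts from the separated molecules; each structure is the one optimised in the gas phase, and the solvent model is laid on it by a single point; which barrier is the lower is said only for gaps over 1.0 kcal/mol; electronic energy and the level B3LYP-D3(BJ)/def2-SVP hold for every barrier here. The members are compared by their exo transition states, and the endo ones are left out. The cyclopropyl member comes to a barrier of 12.2 kcal/mol in the gas phase, the 4-bromophenyl member to one of 7.5 kcal/mol; between the two lies a gap of 4.7 kcal/mol, the 4-bromophenyl member being the lower. For the cyclopropyl member the barrier in a conductor-like polarizable continuum model of toluene is 13.5 kcal/mol, for the 4-bromophenyl member it is 9.0 kcal/mol; between the two lies a gap of 4.5 kcal/mol, the 4-bromophenyl member being the lower. With the change of medium the cyclopropyl member's barrier moves by +1.3 kcal/mol and the 4-bromophenyl member's by +1.5 kcal/mol; taken as the 4-bromophenyl member's barrier less the cyclopropyl member's, the gap is -4.7 kcal/mol in the gas phase and -4.5 kcal/mol in the conductor-like model of toluene, a move of 0.2 kcal/mol. Among 436 counted pairs that 356 reactions of the class form, the same change of medium moves a barrier by 1.2 kcal/mol in the median and a pair's gap by 0.3 kcal/mol, sizes without sign; eight of ten gaps move by 0.6 kcal/mol or less; of the 297 pairs whose gap is called in the gas phase, the order is kept in the conductor-like model of toluene by 272, turned round by none and too close to call for 25; this pair is among those counted. If a further pair of this class is in question, what the gap is in the gas phase serves as the estimate in the conductor-like model of toluene, and 0.6 kcal/mol is what eight of ten keep within; the barriers themselves move at least twice as far: 1.2 kcal/mol in the median against 0.3 kcal/mol; what is counted is how the change of medium carries through a pair, not the error of the continuum model. Worked on this pair: a move of 0.2 kcal/mol, within the 0.6 kcal/mol that eight of ten keep; the order of the two holds, with the 4-bromophenyl member the lower in the gas phase as in the conductor-like model of toluene.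

How often such an estimate holds was counted on some computed cases of the class; for further cases it may hold less often.

Oxidised sulfur needs a larger basis than def2-SVP. B3LYP-D3(BJ)/def2-SVP puts the gas-phase barriers too low: on the same geometries ωB97M-V/def2-TZVP gives 23.4 kcal/mol for the cyclopropyl member and 18.8 kcal/mol for the 4-bromophenyl member.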